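In `C[N-:4][N+:3]#[C:6]C(F)(F)F` a methyl group sits on N4, which bears the formal negative charge; N3, with the formal positive charge, is triple-bonded to C6, and C6 carries the trifluoromethyl group. In `C[C:7]([N+](=O)[O-])=[CH2:1]` C7 carries a methyl group and a nitro group and is double-bonded to C1, a methylene end. The reaction as drawn is `C[N-:4][N+:3]#[C:6]C(F)(F)F.C[C:7]([N+](=O)[O-])=[CH2:1]>>C[N:4]1[N:3]=[C:6](C(F)(F)F)[C@:7](C)([N+](=O)[O-])[CH2:1]1`. The step drawn here, read from left to right, is a 1,3-dipolar cycloaddition of a nitrile imine to an alkene. The product contains a ring of five atoms, running N4, N3, C6, C7, C1. Two bonds are new: C6-C7 joins the carbon bearing the trifluoromethyl group to the carbon bearing the nitro group, and N4-C1 joins the methylated nitrogen to the methylene end. The C7-C1 double bond drops to a single bond. C6-N3, a triple bond on the left of the arrow, is drawn as a double bond on the right. The formal charges on N3 and N4 are absent from the product. C7 now carries four different substituents, namely the methyl group, the nitro group, C6 and C1, and is drawn with one defined configuration. The geometries come from B3LYP-D3(BJ)/def2-SVP and stay the same at both levels; the comparison is of electronic energies in the gas phase; reaction energies are differences between the separate, relaxed molecules of the two sides. This step's reaction energy reads -59.5 kcal/mol at B3LYP/def2-SVP and -67.9 kcal/mol at B3LYP-D3(BJ)/def2-SVP, a shift of -8.4 kcal/mol. For this class (323 counted steps), the median shift is -7.1 kcal/mol, with eight of ten between -9.2 kcal/mol and -5.6 kcal/mol; this step is among those counted and lies inside that span. For a further step in this class, the estimate of the reaction energy at B3LYP-D3(BJ)/def2-SVP is the value at B3LYP/def2-SVP less 7.1 kcal/mol, give or take 2.1 kcal/mol, that span's farthest reach from its median; the margin tells how well the one level can stand in for the other in this class, not how accurate either is. For this step the rule yields -59.5 kcal/mol less 7.1 kcal/mol, that is -66.6 kcal/mol; at B3LYP-D3(BJ)/def2-SVP the calculation gives -67.9 kcal/mol; the difference, 1.3 kcal/mol, is inside the margin.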